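`Cl[C:4]([CH:10]=[C:9]=[O:3])=[O:1].Cl[C:6]#[CH:7]>>Cl[c:4]1[cH:10][c:9](=[O:3])[cH:7][c:6](Cl)[o:1]1`

`c1ccc([C:4]([CH:10]=[C:9]=[O:3])=[O:1])cc1.Cl[C:6]#[CH:7]>>Cl[c:6]1[o:1][c:4](-c2ccccc2)[cH:10][c:9](=[O:3])[cH:7]1`

Read from left to right, both reactions drawn here are of one class: each is a [4+2] cycloaddition of an alpha-oxoketene with an alkyne to a 4H-pyran-4-one.

Shared by the chloro member and the phenyl member: the alkyne partner and every bond change in the ring closure. The alkyne carries chlorine on C6 and hydrogen on C7. The alpha-oxoketene is an open chain: O1 double-bonded to C4, C4 single-bonded to C10, C10 carrying one hydrogen and double-bonded to C9, and C9 double-bonded to O3. Two bonds form, O1-C6 and C9-C7, so the four-atom stretch O1, C4, C10, C9 and the two alkyne carbons close into a six-membered ring. No bond breaks as drawn; the rest is reshuffling. O1-C4 drops to a single bond, C4-C10 rises to a double bond, C10-C9 drops to a single bond, and C6-C7 goes from triple to double.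

The one changed group sits on C4: a chlorine atom in the chloro member, a phenyl ring in the phenyl member. C4 is an end of neither new bond; it stands directly next to O1, which gains O1-C6. Each product ring has O1 as its ring oxygen and O3 as the carbonyl oxygen on C9. The chloro member's product carries chlorine on both C4 and C6, the phenyl member's product a phenyl ring on C4 and chlorine on C6.

Every barrier below is computed at B3LYP-D3(BJ)/def2-SVP in the gas phase; the zero of both barriers is the separated molecules; two barriers that lie 1.0 kcal/mol or less apart count as too close to call; each structure is optimised at B3LYP-D3(BJ)/def2-SVP, and the harmonic frequencies are computed on it at the same level; for the free energies every molecule counts as an ideal gas at 1 atm and 298.15 K; at the saddle point the two molecules move as one: of two molecules' translation and rotation only one molecule's is left, and the free energy counts that loss where the electronic energy does not. For the chloro member the barrier in electronic energy is 16.2 kcal/mol, for the phenyl member it is 15.0 kcal/mol, a gap of 1.2 kcal/mol with the phenyl member as the lower. In free energy the barrier is 27.4 kcal/mol for the chloro member and 26.7 kcal/mol for the phenyl member; at 0.7 kcal/mol apart the two are too close to call. Going from electronic energy to free energy, the barrier of the chloro member moves by +11.2 kcal/mol, that of the phenyl member by +11.7 kcal/mol: the gap (the phenyl member's barrier less the chloro member's) goes from -1.2 kcal/mol to -0.7 kcal/mol and so moves by 0.5 kcal/mol. Among 301 counted pairs that 218 reactions of the class form, a gap moves by 0.5 kcal/mol in the median where a barrier moves by 12.7 kcal/mol (sizes alone), and by 0.8 kcal/mol or less in eight pairs of ten; among the 196 pairs with a called gap in electronic energy the order is the same in free energy for 170, the other way round for none and too close to call for 26; this pair is among those counted. With a further pair of the class in view, the gap in free energy is estimated as the gap in electronic energy, plus or minus 0.8 kcal/mol in eight cases of ten; a single barrier is another matter: its median move, 12.7 kcal/mol, is at least twice the gap's, 0.5 kcal/mol; how true the harmonic treatment is lies outside these numbers. With 0.5 kcal/mol, the move of this pair's gap lies within the allowance of 0.8 kcal/mol; the phenyl member has the lower barrier in electronic energy; in free energy the two are too close to call.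

How often such an estimate holds was counted on some computed cases of the class; for further cases it may hold less often.

Outside that comparison, on the same geometries, the more reliable ωB97M-V/def2-TZVP gives electronic barriers of 24.0 kcal/mol for the chloro member and 22.8 kcal/mol for the phenyl member.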